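The forecaster thought first of one concerted motion on seeing the two ends of this step. The two ends are these: `N#Cc1cc[c:8]([C:7](=[O:2])[N-:4][Cl:6])cc1>>N#Cc1cc[c:8]([N:4]=[C:7]=[O:2])cc1.[Cl-:6]`. The step drawn here, read from left to right, is a Hofmann rearrangement of an N-haloamide anion to an isocyanate and a halide ion.

The structures can be read directly. In the reactant, a benzene ring carries a cyano group para to C8, and C8 is joined to the carbonyl carbon C7. C7 carries O2 and the anionic nitrogen N4, and N4 carries Cl6. In the products, C8 is joined to N4, N4 to C7 and C7 to O2, and the chlorine has left as chloride. C8-N4 forms, while C8-C7 and N4-Cl6 break.

The forecaster pictured C8 travelling from C7 to N4 as the bond to chlorine broke. It reasoned that the lone pair of the anionic nitrogen would push the chloride out. The forecaster thought that the arriving aryl group would rescue the electron-deficient nitrogen. The ring was expected to migrate through a bridged arrangement, with C8 bonded to both C7 and N4.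

The barrier was argued from the migrating group. The forecaster argued that the cyano group would make the ring a poorer migrating group and would raise the barrier. It also expected the stabilised anion and the well-solvated chloride to keep that barrier in check.

The bridge itself should have a recognisable shape. The forecaster expected C8-C7 to be stretched substantially but to remain unbroken. It expected C8-N4 to be somewhat longer than C8-C7 because the bridge should be roughly symmetric with the new bond lagging slightly. The forecaster concluded that the transition state would be central because bond breaking and bond forming should have come about equally far.

The calculation can now speak to these points. The level is ωB97M-V/def2-TZVP//B3LYP-D3(BJ)/ma-def2-SVP (with p functions on hydrogen) in a conductor-like polarizable continuum model of water and the energies are given in electronic energy, unless something else is named; a barrier is counted from the minimum at the reactant end of the path; the geometries were optimised in that medium too. How high is the climb from the anion? The calculation gives a 24.1 kcal/mol barrier in electronic energy above the minimum at the reactant end of the path at ωB97M-V/def2-TZVP//B3LYP-D3(BJ)/ma-def2-SVP (with p functions on hydrogen) in a conductor-like polarizable continuum model of water. The blind forecast of 24.0 kcal/mol for the barrier in electronic energy above the minimum at the reactant end of the path at ωB97M-V/def2-TZVP//B3LYP-D3(BJ)/ma-def2-SVP (with p functions on hydrogen) in a conductor-like polarizable continuum model of water came out 0.1 kcal/mol too low, which counts as a hit. For the step as a whole there is a -37.2 kcal/mol reaction energy in electronic energy between the minima at the two ends of the path at ωB97M-V/def2-TZVP//B3LYP-D3(BJ)/ma-def2-SVP (with p functions on hydrogen) in a conductor-like polarizable continuum model of water.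

The next question is the geometry of the saddle point, which has a single imaginary frequency of 484i cm-1. The bond that the ring gives up stands as C8-C7 at 1.52 Å at the reactant end of the path, and the optimised saddle point has C8-C7 at 1.62 Å at the transition state. The forecast of 1.85 Å for C8-C7 came out 0.23 Å too long. For the new bond, the path ends with C8-N4 at 1.38 Å at the product end of the path, and the saddle point has C8-N4 at 1.93 Å at the transition state. The forecast of 1.95 Å for C8-N4 came out 0.02 Å too long, which counts as a hit. The bond to chlorine appears as N4-Cl6 at 1.79 Å at the reactant end of the path, set beside N4-Cl6 at 2.42 Å at the transition state.

What does the motion across the saddle point involve? In the imaginary mode, C8-N4 makes up 46% of the stretching of the three forming and breaking bonds in the imaginary mode, C8-C7 makes up 8% of the stretching of the three forming and breaking bonds in the imaginary mode, and N4-Cl6 makes up 46% of the stretching of the three forming and breaking bonds in the imaginary mode.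

The electronic structure at the same point comes next. Bond orders are Wiberg bond orders in the IAO basis and charges are IAO charges, at B3LYP-D3(BJ)/ma-def2-SVP (with p functions on hydrogen). The saddle point has C8-N4 with a bond order of 0.34 at the transition state, C8-C7 with a bond order of 0.65 and N4-Cl6 with a bond order of 0.32. Around the carbon that stays in the isocyanate, the calculation has C7-N4 with a bond order of 1.65 and C7-O2 with a bond order of 1.59. The bond order of C8-C7 at the transition state, 0.65, is larger than that of N4-Cl6, 0.32.

Two atoms at the departing chlorine's bond can be followed by charge. The chlorine has a charge of -0.10 e on Cl6 at the reactant end of the path, set beside a charge of -0.70 e on Cl6 at the transition state. The nitrogen has a charge of -0.53 e on N4 at the reactant end of the path, set beside a charge of -0.33 e on N4 at the transition state.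

How far has each bond come? C8-N4 has made 31% of its change in bond order, C8-C7 has made 32% of its change in bond order, and N4-Cl6 has made 66% of its change in bond order. At the transition state, C8-N4 is less advanced than N4-Cl6, and at the transition state, C8-C7 is less advanced than N4-Cl6. The computed structure has a synchronicity of 0.73 at the transition state. The three forming and breaking bonds have made 43% of their change in bond order on average at the transition state. The blind forecast that the transition state would be central holds: the saddle point is central.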